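`c1ccc(-[n:5]2[n:2][n:9][c:7](-c3ccccn3)[n:8]2)cc1`

The ring as drawn is a five-membered tetrazole, with four nitrogens and one carbon. A phenyl group sits on N5 and a pyridyl group sits on C7, while N2 and N9 carry no substituent. N8 is the ring nitrogen bonded to both C7 and N5. The step as drawn is `c1ccc(-[n:5]2[n:2][n:9][c:7](-c3ccccn3)[n:8]2)cc1>>c1ccc([N-:5][N+:8]#[C:7]c2ccccn2)cc1.[N:2]#[N:9]`.

As drawn, from left to right, this step is a loss of dinitrogen from a 2,5-disubstituted tetrazole to a nitrile imine.

The drawing shows C7-N9 and N5-N2 breaking, so N2 and N9 leave as dinitrogen. The atoms N5, N8 and C7 remain as an open chain carrying both ring substituents, drawn with a negative charge on N5 and a positive charge on N8.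

From these structures, the forecaster reasoned that the saddle point must pay for lost ring delocalization and for stretching two ring bonds at once. It expected the phenyl and pyridyl groups to help only moderately, since neither should push or pull strongly. The barrier was thought to lie in the range of ring fragmentations that proceed only on heating. The forecaster argued that the new dinitrogen triple bond should release a great deal of energy, but that the lost ring delocalization and the energy-rich dipole would roughly cancel it. The forecaster concluded that the electronic reaction energy would end uphill.

Barriers are counted from the reactant at its lowest located minimum; unless something else is named they are given in electronic energy, in the gas phase, at ωB97M-V/def2-TZVP//B3LYP-D3(BJ)/def2-SVP. The calculation finds a 47.4 kcal/mol barrier in electronic energy above the reactant at its lowest located minimum at ωB97M-V/def2-TZVP//B3LYP-D3(BJ)/def2-SVP in the gas phase.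

The blind forecast of 37.0 kcal/mol for the barrier in electronic energy above the reactant at its lowest located minimum at ωB97M-V/def2-TZVP//B3LYP-D3(BJ)/def2-SVP in the gas phase lies 10.4 kcal/mol under the calculated value.

The same saddle point can be quoted in other kinds of energy. The zero-point term enters first, giving a 43.7 kcal/mol barrier in electronic energy with zero-point energy above the reactant at its lowest located minimum at ωB97M-V/def2-TZVP//B3LYP-D3(BJ)/def2-SVP in the gas phase. Next comes a 44.4 kcal/mol barrier in enthalpy above the reactant at its lowest located minimum at ωB97M-V/def2-TZVP//B3LYP-D3(BJ)/def2-SVP in the gas phase.

The free energy of activation is the difference in Gibbs free energy between the saddle point and the reactant, the quantity that enters the rate constant of the step. For this step the vibrational treatment with the pressure standard state yields a 42.5 kcal/mol barrier in free energy (harmonic, 1 atm) above the reactant at its lowest located minimum at ωB97M-V/def2-TZVP//B3LYP-D3(BJ)/def2-SVP in the gas phase. The molar standard state gives a 42.5 kcal/mol barrier in free energy (harmonic, 1 M) above the reactant at its lowest located minimum at ωB97M-V/def2-TZVP//B3LYP-D3(BJ)/def2-SVP in the gas phase. A further treatment of the vibrations gives a 42.9 kcal/mol barrier in free energy (low modes after Grimme, 1 atm) above the reactant at its lowest located minimum at ωB97M-V/def2-TZVP//B3LYP-D3(BJ)/def2-SVP in the gas phase, and its molar counterpart is a 42.9 kcal/mol barrier in free energy (low modes after Grimme, 1 M) above the reactant at its lowest located minimum at ωB97M-V/def2-TZVP//B3LYP-D3(BJ)/def2-SVP in the gas phase.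

The count can also start elsewhere. Taken from the end of the path itself, the figure is a 47.4 kcal/mol barrier in electronic energy above the minimum at the reactant end of the path at ωB97M-V/def2-TZVP//B3LYP-D3(BJ)/def2-SVP in the gas phase.

Where the step leads is the remaining question. The path ends with a reaction energy in electronic energy between the minima at the two ends of the path at B3LYP-D3(BJ)/def2-SVP in the gas phase that comes to 17.1 kcal/mol. The step has a reaction energy in electronic energy between the minima at the two ends of the path at ωB97M-V/def2-TZVP//B3LYP-D3(BJ)/def2-SVP in the gas phase that comes to 20.4 kcal/mol. The products, once apart, show a reaction energy in electronic energy between the separate, relaxed molecules of the two sides at ωB97M-V/def2-TZVP//B3LYP-D3(BJ)/def2-SVP in the gas phase that comes to 22.4 kcal/mol.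

The blind forecast of 7.0 kcal/mol for the reaction energy in electronic energy between the separate, relaxed molecules of the two sides at ωB97M-V/def2-TZVP//B3LYP-D3(BJ)/def2-SVP in the gas phase lies 15.4 kcal/mol under the calculated value.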